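`O=c1o[cH:4][cH:2][cH:6][cH:1]1.C1CC1[CH:7]=[CH2:9]>>O=C1O[C@@H:4]2[CH:2]=[CH:6][C@H:1]1[C@@H:7](C1CC1)[CH2:9]2`

`O=c1o[cH:4][cH:2][cH:6][cH:1]1.N#Cc1cccc([CH:7]=[CH2:9])c1>>N#Cc1cccc([C@H:7]2[C@@H:1]3C(=O)O[C@@H:4]([CH:2]=[CH:6]3)[CH2:9]2)c1`

Read from left to right, both reactions drawn here are of one class: each is a Diels-Alder reaction of a 2-pyrone with an alkene.

The single change between the two structures is the group on C7: the cyclopropyl member carries a cyclopropyl ring there, and the 3-cyanophenyl member carries a benzene ring with a cyano group meta to the point of attachment. Each group is joined to C7 through one ring carbon. C7 gains a bond in the reaction, so the changed group sits directly on a reacting atom. The cyano group stands on the benzene ring and is bonded to no reacting atom.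

The pyrone is the same molecule in both reactions, a six-membered unsaturated lactone. In its ring, C1 is bonded to the carbonyl carbon and C4 to the ring oxygen, with C1-C6 and C2-C4 drawn as double bonds. The alkene partner has its double bond between C7 and C9, and C9 is a methylene end.

In each reaction, C1-C7 forms and C4-C9 forms, and no bond breaks as drawn. C1-C6, C2-C4 and C7-C9 each drop to a single bond, and C6-C2 rises to a double bond. Each product is a bridged bicyclic lactone in which C1 and C4 are the bridgeheads. Three two-atom bridges link them: the lactone unit, the pair C6 and C2, and the pair C7 and C9. The changed group remains on C7.

The zero of both barriers is the separated molecules; at 1.0 kcal/mol or less a gap counts as too close to call; each structure is the one optimised in the gas phase, with the solvent model added by a single-point calculation; the barriers are given in electronic energy, all of them at B3LYP-D3(BJ)/def2-SVP.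

In the gas phase one finds a barrier of 16.4 kcal/mol for the cyclopropyl member and of 13.4 kcal/mol for the 3-cyanophenyl member: the 3-cyanophenyl member has the lower barrier, by 3.0 kcal/mol.

For the cyclopropyl member the barrier in a conductor-like polarizable continuum model of acetonitrile is 16.5 kcal/mol, for the 3-cyanophenyl member it is 13.4 kcal/mol: the two lie 3.1 kcal/mol apart, and the 3-cyanophenyl member has the lower barrier.

Between the gas phase and the conductor-like model of acetonitrile the two barriers move by +0.1 kcal/mol (the cyclopropyl member) and 0.0 kcal/mol (the 3-cyanophenyl member); the gap between the two, counted as the 3-cyanophenyl member's barrier less the cyclopropyl member's, changes from -3.0 kcal/mol to -3.1 kcal/mol, by 0.1 kcal/mol.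

Across 183 counted pairs of 132 reactions in this class, a single barrier moves by a median of 0.6 kcal/mol, the gap of a pair by a median of 0.6 kcal/mol, signs left aside; eight of ten gaps stay within 1.2 kcal/mol; among the 132 pairs with a called gap in the gas phase the order is the same in the conductor-like model of acetonitrile for 114, the other way round for none and too close to call for 18; the count takes in this pair too.

Turning to a further pair of the class, the estimate of the gap in the conductor-like model of acetonitrile is the gap in the gas phase, to within 1.2 kcal/mol in eight cases of ten; a barrier's own median move, 0.6 kcal/mol, does not exceed a gap's 0.6 kcal/mol; the 1.2 kcal/mol comes from the spread of the gaps' moves and says nothing of the error of the continuum model.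

With 0.1 kcal/mol, the move of this pair's gap lies within the allowance of 1.2 kcal/mol; and the order stands: the lower barrier is the 3-cyanophenyl member's in the gas phase and in the conductor-like model of acetonitrile.

How often such an estimate holds was counted on some computed cases of the class; for further cases it may hold less often.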